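For the step `c1cc([c:2]c(N(C[CH:7]=[CH2:4])C(c2cc(c3ccccc3o2)=O)=O)c1C(=O)CC)-c1nnn(CCN2CCCC2)c1>>c1cccc2c(=O)cc(oc21)C(N1C[CH:7][CH2:4][c:2]2c1c(C(CC)=O)ccc2-c1nnn(c1)CCN1CCCC1)=O`, which bonds change, how far apart are the reacting carbons at the transition state, and how high is the barrier?

C4-C2 is the new bond, and the drawing shows no bond that breaks. C4-C7 falls to a single bond. Read left to right, the step is a six-membered ring closure by an aryl radical on an allyl group.

C2 is the ring carbon that carries the unpaired electron in the reactant. One neighbour of C2 bears the triazole ring, and the other bears the nitrogen. A ketone with an ethyl group sits on the ring next to that nitrogen-bearing carbon. The nitrogen carries the allyl group and also a carbonyl group linked to a fused ring system with a ring oxygen. In the allyl group, a methylene group joins the nitrogen to C7, the inner alkene carbon, and C4 is the methylene end. In the product, C4 is bonded to C2 and the unpaired electron sits on C7.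

How close are C4 and C2 at the transition state, and what length does C4-C7 have there? In the calculation, the alkene bond has a C4-C7 length of 1.32 Å in the path's first minimum. The bond being made has C4-C2 measuring 2.34 Å in the transition structure, beside C4-C7 of length 1.35 Å at the saddle. The new ring shows C4-C2 measuring 1.51 Å at the end of the path, with C4-C7 measuring 1.49 Å at the product end of the path.

What remains is the energy of the step. Both energies and geometries were taken from a neural network potential, OrbMol v2. For the energies that come next, barriers start from the path's first minimum, as gas-phase free energy (low modes treated after Grimme, 1 atm and 298 K). How large is the barrier, and where does the step finish? Closing the ring faces a barrier that comes to 7.5 kcal/mol. The step finishes with a -33.6 kcal/mol reaction energy between the two end minima. The path started from a single starting conformer. The potential mimics ωB97M-V in def2-TZVPD.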